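`COC(=O)[CH:6]=[N+:9]=[N-:7].C1COC(C[C:3]#[CH:4])O1`

The ring of atoms in which the bonds change has five members at the saddle point, C6, N9, N7, C4 and C3 in turn, and the reaction as drawn shows where they come from: `COC(=O)[CH:6]=[N+:9]=[N-:7].C1COC(C[C:3]#[CH:4])O1>>COC(=O)[C@H:6]1[N:9]=[N:7][CH:4]=[C:3]1CC1OCCO1`. The step drawn here, read from left to right, is a 1,3-dipolar cycloaddition of a diazo compound to an alkyne.

In the first molecule, C6 carries a hydrogen and the ester group and is joined to N9, which is joined in turn to the terminal N7; N9 bears the formal plus charge and N7 the formal minus charge. In the second molecule, C4 is the alkyne end bearing hydrogen, and C3 bears the methylene group that leads to the cyclic acetal. Reading across the arrow, C6-C3 forms and N7-C4 forms. C6-N9 drops to a single bond, and C3-C4, drawn triple on the left, stands as a double bond on the right. The ester group and the acetal pass through the step unchanged. The carbonyl group on C6 is s-trans at the saddle point.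

The saddle point and the minima on both sides were optimised at B3LYP-D3(BJ)/def2-SVP in gas phase, and each further level here is a single point on those structures. How high does the barrier stand at each level? What reaction energy does each level give? And how far does each barrier lie from the value at the level of the geometry?

Unless something else is named, an energy here is an electronic energy at B3LYP-D3(BJ)/def2-SVP in the gas phase and a barrier is counted from the separated molecules. The account starts from a barrier of 12.5 kcal/mol at B3LYP-D3(BJ)/def2-SVP in the gas phase, in electronic energy, above the separated molecules. The first single point comes to a barrier of 20.8 kcal/mol at B3LYP/6-31G(d)//B3LYP-D3(BJ)/def2-SVP in the gas phase, in electronic energy, above the separated molecules. Its partner on that basis set comes to a barrier of 11.4 kcal/mol at B3LYP-D3(BJ)/6-31G(d)//B3LYP-D3(BJ)/def2-SVP in the gas phase, in electronic energy, above the separated molecules. Two further levels share a basis set of their own. One of them yields a barrier of 18.3 kcal/mol at ωB97M-V/def2-TZVP//B3LYP-D3(BJ)/def2-SVP in the gas phase, in electronic energy, above the separated molecules, and the other yields a barrier of 21.0 kcal/mol at ωB97X-D/def2-TZVP//B3LYP-D3(BJ)/def2-SVP in the gas phase, in electronic energy, above the separated molecules.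

Now the reaction energies. The step as drawn comes with a -51.4 kcal/mol reaction energy at B3LYP-D3(BJ)/def2-SVP in the gas phase, in electronic energy, between the separate, relaxed molecules of the two sides. The first single point brings a -44.4 kcal/mol reaction energy at B3LYP/6-31G(d)//B3LYP-D3(BJ)/def2-SVP in the gas phase, in electronic energy, between the separate, relaxed molecules of the two sides, and its partner brings a -54.6 kcal/mol reaction energy at B3LYP-D3(BJ)/6-31G(d)//B3LYP-D3(BJ)/def2-SVP in the gas phase, in electronic energy, between the separate, relaxed molecules of the two sides. The remaining pair of levels brings a -51.5 kcal/mol reaction energy at ωB97M-V/def2-TZVP//B3LYP-D3(BJ)/def2-SVP in the gas phase, in electronic energy, between the separate, relaxed molecules of the two sides and a -49.2 kcal/mol reaction energy at ωB97X-D/def2-TZVP//B3LYP-D3(BJ)/def2-SVP in the gas phase, in electronic energy, between the separate, relaxed molecules of the two sides.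

What remains is the distance of each barrier from the level of the geometry, taken in the order used above. For the first single point, from B3LYP-D3(BJ)/def2-SVP to B3LYP/6-31G(d)//B3LYP-D3(BJ)/def2-SVP the barrier, counted from the separated molecules, rises by 8.3 kcal/mol; both barriers are in electronic energy in the gas phase. For its partner on that basis set, from B3LYP-D3(BJ)/def2-SVP to B3LYP-D3(BJ)/6-31G(d)//B3LYP-D3(BJ)/def2-SVP the barrier, counted from the separated molecules, falls by 1.1 kcal/mol; both barriers are in electronic energy in the gas phase. Turning to the remaining pair, from B3LYP-D3(BJ)/def2-SVP to ωB97M-V/def2-TZVP//B3LYP-D3(BJ)/def2-SVP the barrier, counted from the separated molecules, rises by 5.8 kcal/mol; both barriers are in electronic energy in the gas phase. For the final level, from B3LYP-D3(BJ)/def2-SVP to ωB97X-D/def2-TZVP//B3LYP-D3(BJ)/def2-SVP the barrier, counted from the separated molecules, rises by 8.5 kcal/mol; both barriers are in electronic energy in the gas phase.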